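The question: for the step `N#Cc1cccc([CH2:1][OH:7])c1.C/[CH:6]=[N:8]/C>>N#Cc1cccc([CH:1]=[O:7])c1.C[CH2:6][NH:8]C`, how high is the barrier, how far apart do its two computed values lie, and what is to be allowed for on a next step of its class?

As drawn, the alcohol `N#Cc1cccc(CO)c1` has its hydroxyl group on a methylene carbon, and that carbon is bonded directly to a six-membered benzene ring. A cyano group stands on the same ring, with one ring carbon between its point of attachment and that of the methylene carbon. The imine `C/C=N/C` has a methyl group on each end of its carbon-nitrogen double bond; its carbon end also bears one hydrogen, and its nitrogen end bears none. The step drawn here, read from left to right, is an uncatalysed transfer of two hydrogens from an alcohol to an imine.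

In the alcohol, C1 is the methylene carbon: it bears H1, another hydrogen with no label, the ring and O7. O7 bears H7. In the imine, C6 is the carbon of the double bond and N8 is its nitrogen. The hydrogen on carbon passes to carbon and the hydrogen on oxygen passes to nitrogen: H1-C1 breaks and H1-C6 forms, while O7-H7 breaks and H7-N8 forms. C1-O7 rises to a double bond, and C6-N8 drops to a single bond. The ring, the cyano group and both methyl groups keep all their bonds. The products are the aldehyde `N#Cc1cccc([CH:1]=[O:7])c1`, whose new carbon-oxygen double bond leaves C1 with one hydrogen, and the amine `C[CH2:6][NH:8]C`, in which C6 now bears two hydrogens and N8 bears the former H7.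

Geometries from B3LYP-D3(BJ)/def2-SVP; on them electronic energies in the gas phase, barriers from the separated molecules. The barrier of this step: 15.7 kcal/mol at B3LYP-D3(BJ)/def2-SVP; 20.5 kcal/mol at B3LYP-D3(BJ)/def2-TZVP; the move, +4.8 kcal/mol. That move has a median of +5.7 kcal/mol in its class (50 steps computed alike) and runs from +5.0 kcal/mol to +6.8 kcal/mol in eight of ten: this step lies under the lower end of that span. For a next step of this class computed alike: add the class's median to the barrier at B3LYP-D3(BJ)/def2-SVP and allow for 1.1 kcal/mol: in eight of ten or more of these steps the sum lay that near the barrier at B3LYP-D3(BJ)/def2-TZVP. For this step the sum is 21.4 kcal/mol and the barrier at B3LYP-D3(BJ)/def2-TZVP 20.5 kcal/mol: 0.9 kcal/mol apart, within the allowance; that allowance is the span's longer side: a step can lie beyond the nearer end of the span and within the allowance; with nothing added the two barriers lie 4.8 kcal/mol apart; this step is one of the 50 steps counted.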